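`c1cc(OC)c(OC[CH:4]=[CH2:2])[c:9]c1C#Cc1cc(c(c(OC)c1)OC)OC`

How far apart are C2 and C9 at the transition state of this step, and how high does that transition state stand?

The drawing comes first: `c1cc(OC)c(OC[CH:4]=[CH2:2])[c:9]c1C#Cc1cc(c(c(OC)c1)OC)OC>>c1(OC)ccc([c:9]2c1OC[CH:4][CH2:2]2)C#Cc1cc(c(c(c1)OC)OC)OC`.

C9 is a ring carbon that carries neither hydrogen nor substituent, and it holds the open valence of the reactant. On one side of it stands the ring carbon bearing the allyloxy oxygen, on the other the ring carbon bearing the alkyne. The oxygen carries a methylene, then C4, then the terminal C2. As drawn, the step is a six-membered ring closure by an aryl radical on an allyl group.

What has to change? The C2-C9 bond forms, and C2-C4 turns into a single bond. In the product the open valence stands on C4, inside the new ring, and C2 is a ring methylene bonded to C9.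

The drawing gives no lengths, and each bond has to be asked about in turn. What does the double bond measure in the reactant? The alkene shows C2-C4 of length 1.32 Å at the reactant end of the path. And at the transition state? There the calculation places a C2-C9 distance of 2.33 Å in the transition state, next to a C2-C4 distance of 1.34 Å at the saddle. What do the same two atom pairs measure in the product? The new ring carries C2-C9 of length 1.51 Å at the path's product end and a C2-C4 distance of 1.48 Å at the end of the path.

That leaves the height. For the energies, the scale is gas-phase electronic energy, from the reactant-side minimum. The origin of the energies and geometries is OrbMol v2 (a neural network potential).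

How high is the transition state, then? The computation returns a 6.6 kcal/mol barrier. And where does the step end? It comes out with a reaction energy of -40.5 kcal/mol, between the two end minima. One initial conformer lies behind the barrier. The potential approximates ωB97M-V with def2-TZVPD.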